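`Fc1cc(F)cc([C:7](=[CH2:8])[N-:9][N+:5]#[C:6]c2ccccc2)c1`

Read the drawing from the groups on the reacting atoms: a phenyl ring sits on C6, and a phenyl ring with two fluorines, each meta to the carbon bonded to C7, sits on C7, in `Fc1cc(F)cc([C:7](=[CH2:8])[N-:9][N+:5]#[C:6]c2ccccc2)c1>>Fc1cc(F)cc([C:7]2=[N:9][N:5]=[C:6](c3ccccc3)[CH2:8]2)c1`. As drawn, from left to right, this step is a 1,5-electrocyclisation of an N-vinyl nitrile imine.

On the left stands an open chain. C8 is a methylene end with two hydrogens, double-bonded to C7. C7 carries the fluorinated aryl ring and is bonded to N9, which has the formal negative charge. N9 is bonded to N5, which has the formal positive charge, and N5 is triple-bonded to C6. On the left, C6 has the phenyl ring and N5 as its only partners.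

On the right stands a neutral ring of five atoms with no formal charges: C7, N9, N5, C6 and C8. The one new bond is C6-C8, which joins the carbon end of the nitrile imine unit to the methylene end. No bond between two atoms is gone outright; the other changes are in bond order. C7-C8 drops to a single bond. N9-C7 rises to a double bond. C6-N5, a triple bond on the left, is a double bond on the right. In the product, C8 sits between the two carbons that bear the aryl rings, and it is the sole ring atom with hydrogens. N5 and N9 are ring neighbours, each with a double bond to carbon, and neither carries a substituent.

The comparison is of electronic energies in the gas phase; reaction energies are differences between the reactant and the product, each at its lowest located minimum; the two levels differ in how the energy is computed, not in the structures: the geometries are those of B3LYP-D3(BJ)/def2-SVP. At B3LYP/def2-SVP this step's reaction energy is -39.5 kcal/mol; at B3LYP-D3(BJ)/def2-SVP it is -41.4 kcal/mol: a shift of -1.9 kcal/mol. In this class, with 133 steps counted, the shift has its median at -1.5 kcal/mol; -2.1 kcal/mol to -0.7 kcal/mol holds eight of ten; among those counted, this step lies inside that span. With a further step of this class in hand, take 1.5 kcal/mol off the value at B3LYP/def2-SVP, and the result estimates that step's reaction energy at B3LYP-D3(BJ)/def2-SVP, give or take 0.8 kcal/mol, that span's farthest reach from its median; the margin is on the shift between the two levels alone, not on how accurate either level is. On this step: -39.5 kcal/mol less 1.5 kcal/mol gives -41.0 kcal/mol, against -41.4 kcal/mol at B3LYP-D3(BJ)/def2-SVP; the two values lie 0.4 kcal/mol apart, inside the margin. B3LYP-D3(BJ)/def2-SVP puts this step's reaction energy too high: on the same geometries ωB97M-V/def2-TZVP gives -51.8 kcal/mol.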